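In `Fc1ccccc1[C@H:3]([CH:1]=[CH2:4])[O:7][C:6](C(Cl)(Cl)Cl)=[NH:5]>>Fc1ccccc1/[CH:3]=[CH:1]\[CH2:4][NH:5][C:6](C(Cl)(Cl)Cl)=[O:7]`, the carbon C3 is a stereocentre as drawn. It bears a hydrogen, O7, C1 and an aromatic ring whose fluorine stands on the carbon next to the ring carbon bonded to C3. C1 is the inner carbon of a vinyl group, and C4 is its methylene end. O7 links C3 to C6, which bears a trichloromethyl group and a double bond to N5, and N5 holds one hydrogen. The reactant is a trichloroacetimidate of an allylic alcohol. As drawn, from left to right, this step is a [3,3]-sigmatropic rearrangement of an allylic imidate to an amide (the Overman type).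

Which bonds must change between these two structures? C3, C1 and C4 make up the allyl unit, and O7, C6 and N5 make up the imidate unit. The two units are joined through O7-C3 in the reactant, and that bond breaks. N5-C4 forms, and it joins them at the methylene end. Within the allyl unit, C3-C1 rises to a double bond and C1-C4 drops to a single bond. Within the imidate unit, C6-O7 rises to a double bond and N5-C6 drops to a single bond.

What is new in the product? It is a trichloroacetamide whose nitrogen N5 now bears the allyl chain through C4. Its new alkene is drawn with the aromatic ring and C4 on the same side of the double bond, and C3 has ceased to be a stereocentre.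

What do the reacting atoms form at the saddle point? They form a ring of six atoms, with a chair shape.

On geometries from B3LYP-D3(BJ)/def2-SVP throughout: electronic energies in the gas phase, with barriers from the reactant at its lowest located minimum. -5.9 kcal/mol: by so much this step's barrier moves from B3LYP/def2-SVP, 36.1 kcal/mol, to B3LYP-D3(BJ)/def2-SVP, 30.2 kcal/mol. That move has a median of -3.6 kcal/mol in its class (211 steps computed alike) and runs from -6.0 kcal/mol to -2.0 kcal/mol in eight of ten: this step lies inside that span. The barrier at B3LYP/def2-SVP with the class's median added came within 2.4 kcal/mol of the barrier at B3LYP-D3(BJ)/def2-SVP in eight of ten or more of these steps: allow for as much on a next step of the class. With nothing added this step's barrier at B3LYP/def2-SVP lies 5.9 kcal/mol from the one at B3LYP-D3(BJ)/def2-SVP; the class's median brings it to 32.5 kcal/mol, which is 2.3 kcal/mol off: within the allowance. This step is one of the 211 steps counted. B3LYP-D3(BJ)/def2-SVP puts this step's barrier too low: on the same geometries ωB97M-V/def2-TZVP gives 37.6 kcal/mol.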